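Start with the diene, `[CH2:1]=[CH:7][C:9](=[CH2:2])S(C)(=O)=O`, which all four members share. Its methylsulfonyl group sits on the inner carbon C9. C9 carries the methylene end C2 through a double bond and is joined by a single bond to C7, and C7 in turn carries the second methylene end, C1. Only hydrogen stands on C1, C2 and C7. The partner is an aldehyde, for the difluoromethyl member `[O:3]=[CH:6]CC(F)F`. Its carbonyl carbon C6 is doubly bonded to the oxygen O3, bears one hydrogen and is joined to a methylene carbon.

What differs from member to member, and where does it sit? In every member the change lies on that methylene carbon, one atom away from the reacting carbon C6. The fluoro member, `O=CCF`, has a fluorine directly on it. The difluoromethyl member has a further carbon there, and that carbon bears two fluorines. The 2-furyl member, `O=CCc1ccco1`, and the 3-furyl member, `O=CCc1ccoc1`, have a furan ring there. The 2-furyl ring is attached at the carbon next to the ring oxygen, and the 3-furyl ring at a carbon one atom removed from it. As drawn, the members make two pairs: fluorine on the side chain, or a furan ring on the side chain. Within each pair the heteroatom shifts by one atom along the chain.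

What must happen to these molecules? The reaction as drawn for the difluoromethyl member is `CS(=O)(=O)[C:9]([CH:7]=[CH2:1])=[CH2:2].FC(F)C[CH:6]=[O:3]>>CS(=O)(=O)[C:9]1=[CH:7][CH2:1][C@H:6](CC(F)F)[O:3][CH2:2]1`, and the other members run the same way with their own group. Two bonds form: C1-C6 joins one diene end to the carbonyl carbon, and C2-O3 joins the other diene end to the carbonyl oxygen. The reacting atoms C1, C7, C9, C2, O3 and C6 make up a ring of six atoms at the transition state. C6-O3 drops to a single bond, C1-C7 and C9-C2 each drop to a single bond, and C7-C9 rises to a double bond. In the product the sulfonyl group still stands on C9, now a ring carbon.

How high should the barrier be in each member? The forecaster pictured the nucleophilic end of the diene engaging the electrophilic carbonyl carbon. It reasoned that the barrier should fall as the aldehyde became more electrophilic. A fluorine on the carbon next to the carbonyl would pull electron density from the carbonyl most strongly, so the fluoro member was expected to have the lowest barrier. Two fluorines one bond further out should act more weakly, so the difluoromethyl member should come next. The two furylmethyl groups were expected to behave much like alkyl groups at the reacting centre and to donate mildly, which would raise the barrier above both fluorinated cases. The forecaster thought that the ring oxygen beside the attachment point should make the 2-furyl ring somewhat more withdrawing through the bonds than the 3-furyl ring, and that the 3-furyl member would have the highest barrier of the four.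

Now the calculated barriers. What follows is electronic energy at ωB97M-V/def2-TZVP on geometries from B3LYP-D3(BJ)/def2-SVP in the gas phase, with each barrier counted from the separated molecules, wherever nothing else is named. The members are compared by their exo transition states, and the endo ones are left out. The blind forecast that the barriers would rise in the order the fluoro member, the difluoromethyl member, the 2-furyl member and the 3-furyl member stays open: the calculation does not settle it: in rising order of the barrier in electronic energy above the separated molecules at ωB97M-V/def2-TZVP//B3LYP-D3(BJ)/def2-SVP in the gas phase: the 2-furyl member, 20.3 kcal/mol, and the fluoro member, 20.5 kcal/mol, and the 3-furyl member, 21.0 kcal/mol, and the difluoromethyl member, 21.2 kcal/mol, about the same. The four members span a range of 0.9 kcal/mol between the lowest and the highest value of the barrier in electronic energy above the separated molecules at ωB97M-V/def2-TZVP//B3LYP-D3(BJ)/def2-SVP in the gas phase in the series.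

What else differs from member to member? Take the reaction energy. In rising order of the reaction energy in electronic energy between the separate, relaxed molecules of the two sides at ωB97M-V/def2-TZVP//B3LYP-D3(BJ)/def2-SVP in the gas phase: the difluoromethyl member, -32.8 kcal/mol, and the fluoro member, -32.7 kcal/mol, and the 2-furyl member, -32.4 kcal/mol, about the same; the 3-furyl member, -30.6 kcal/mol.

Next comes the transition state itself: how long are the two new bonds there? The optimised structures show lengths of 2.09 Å for C1-C6 and 1.99 Å for C2-O3 at the transition state of the difluoromethyl member and lengths of 2.12 Å for C1-C6 and 1.97 Å for C2-O3 at the transition state of the 2-furyl member. Beside them stand lengths of 2.09 Å for C1-C6 and 1.98 Å for C2-O3 at the transition state of the 3-furyl member and lengths of 2.11 Å for C1-C6 and 2.00 Å for C2-O3 at the transition state of the fluoro member.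

For the next question, bond orders are Wiberg bond orders in the IAO basis, at B3LYP-D3(BJ)/def2-SVP. How far have the two forming bonds come at the saddle point? On average the two forming bonds stand at 42% of their change in bond order at the transition state of the difluoromethyl member, and on average the two forming bonds stand at 42% of their change in bond order at the transition state of the 2-furyl member. For the remaining pair, on average the two forming bonds stand at 42% of their change in bond order at the transition state of the 3-furyl member, while on average the two forming bonds stand at 40% of their change in bond order at the transition state of the fluoro member. Along the path as a whole, the transition state is central in all four members.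

How evenly do the two bonds change? The calculation assigns a synchronicity of 0.92 at the transition state of the difluoromethyl member and a synchronicity of 0.93 at the transition state of the 3-furyl member. Beside them stand a synchronicity of 0.94 at the transition state of the fluoro member and a synchronicity of 0.96 at the transition state of the 2-furyl member. At the transition state of the 2-furyl member, C1-C6 and C2-O3 are about equally far along.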